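Bonds first, by their labels: in `Fc1cccc([C:6]#[N+:5][CH-:9][C:8](C(F)(F)F)=[O:1])c1>>Fc1cccc(-[c:6]2[o:1][c:8](C(F)(F)F)[cH:9][n:5]2)c1` the bond C6-O1 has to be made, and none of the drawn connections between atoms has to be broken outright. What else has to change in the drawing? C8-O1 drops to a single bond. C9-C8 rises to a double bond. C6-N5 is drawn triple on the left and as a ring bond on the right. Check the atoms before going on: C6 carries the fluorinated phenyl ring, N5 bears the formal plus charge, C9 bears the formal minus charge, and C8 carries the trifluoromethyl group and O1. The product has a five-membered ring holding one oxygen and one nitrogen. The step drawn here, read from left to right, is a ring closure of a C-acyl nitrile ylide to an oxazole.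

What has to be known about this step? How high is the saddle point on the way to the ring? How much does that number differ from one level to another? And where does the product lie? The saddle point and the minima on both sides were optimised at B3LYP-D3(BJ)/def2-SVP, and each of the other levels is a single point on those geometries. Here the level is B3LYP-D3(BJ)/def2-SVP in the gas phase, energies are told in electronic energy and a barrier is measured from the reactant at its lowest located minimum, save where something else is named.

How high, then, is the saddle point? The calculation gives a barrier that comes to 1.4 kcal/mol in electronic energy above the reactant at its lowest located minimum at B3LYP-D3(BJ)/def2-SVP in the gas phase. A barrier is always a barrier at some level, and a careful reader asks to see the others one at a time. The first single point brings a barrier that comes to 1.4 kcal/mol in electronic energy above the reactant at its lowest located minimum at B3LYP/6-31G(d)//B3LYP-D3(BJ)/def2-SVP in the gas phase. The second yields a barrier that comes to 1.8 kcal/mol in electronic energy above the reactant at its lowest located minimum at B3LYP-D3(BJ)/def2-TZVP//B3LYP-D3(BJ)/def2-SVP in the gas phase. A third single point has a barrier that comes to 1.6 kcal/mol in electronic energy above the reactant at its lowest located minimum at ωB97X-D/def2-SVP//B3LYP-D3(BJ)/def2-SVP in the gas phase. The fourth comes out with a barrier that comes to 2.0 kcal/mol in electronic energy above the reactant at its lowest located minimum at ωB97X-D/def2-TZVP//B3LYP-D3(BJ)/def2-SVP in the gas phase.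

What of the other end of the path? The ring closure ends at the product, and the same question has to be put to every level there. The level of the optimisation has a reaction energy of -39.3 kcal/mol in electronic energy between the reactant and the product, each at its lowest located minimum at B3LYP-D3(BJ)/def2-SVP in the gas phase. The first single point brings a reaction energy of -40.7 kcal/mol in electronic energy between the reactant and the product, each at its lowest located minimum at B3LYP/6-31G(d)//B3LYP-D3(BJ)/def2-SVP in the gas phase. The second yields a reaction energy of -36.9 kcal/mol in electronic energy between the reactant and the product, each at its lowest located minimum at B3LYP-D3(BJ)/def2-TZVP//B3LYP-D3(BJ)/def2-SVP in the gas phase. From the third comes a reaction energy of -46.8 kcal/mol in electronic energy between the reactant and the product, each at its lowest located minimum at ωB97X-D/def2-SVP//B3LYP-D3(BJ)/def2-SVP in the gas phase. The fourth has a reaction energy of -44.7 kcal/mol in electronic energy between the reactant and the product, each at its lowest located minimum at ωB97X-D/def2-TZVP//B3LYP-D3(BJ)/def2-SVP in the gas phase.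

One question is still open: for each single point, what separates its barrier from the barrier at the level of the optimisation? Take the levels in the sequence used so far. For the first single point, set against B3LYP-D3(BJ)/def2-SVP, B3LYP/6-31G(d)//B3LYP-D3(BJ)/def2-SVP moves the barrier, counted from the reactant at its lowest located minimum, by 0.0 kcal/mol: the two values count as about the same; both barriers are in electronic energy in the gas phase. For the second, set against B3LYP-D3(BJ)/def2-SVP, B3LYP-D3(BJ)/def2-TZVP//B3LYP-D3(BJ)/def2-SVP moves the barrier, counted from the reactant at its lowest located minimum, by 0.4 kcal/mol: the two values count as about the same; both barriers are in electronic energy in the gas phase. Turning to the third, set against B3LYP-D3(BJ)/def2-SVP, ωB97X-D/def2-SVP//B3LYP-D3(BJ)/def2-SVP moves the barrier, counted from the reactant at its lowest located minimum, by 0.2 kcal/mol: the two values count as about the same; both barriers are in electronic energy in the gas phase. And for the fourth, set against B3LYP-D3(BJ)/def2-SVP, ωB97X-D/def2-TZVP//B3LYP-D3(BJ)/def2-SVP moves the barrier, counted from the reactant at its lowest located minimum, by 0.6 kcal/mol: the two values count as about the same; both barriers are in electronic energy in the gas phase.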